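Student: How high is the barrier of this step, and how does the number depend on the level that is named with it?

Tutor: Let us start from the drawn structures. In `[H]/[N:5]=[CH:1]/[C:3](C(=O)O)([NH2:6])[CH2:4]C`, C3 is a carbon with four substituents: the carboxylic acid group, the amino nitrogen N6 that carries H6, the methylene carbon C4 of an ethyl group, and C1. C1 is the carbon of an imine, doubly bonded to N5. In the product `[H]/[N:6]=[C:3](\C(=O)O)[CH:1]([NH2:5])[CH2:4]C` the roles are exchanged. The ethyl group now sits on C1, N5 is an amino nitrogen, and N6 is the imine nitrogen on C3, next to the acid group.

Which bonds must change for that? C4-C3 breaks and C1-C4 forms, so the ethyl group shifts to the neighbouring carbon. N6-H6 breaks and N5-H6 forms, so the hydrogen passes from one nitrogen to the other. C3-N6 rises to a double bond, and C1-N5 drops to a single bond. At the saddle point the reacting atoms form a ring of six atoms.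

Two questions are open. How high is the climb to that saddle point? And what does each level of theory give for it?

One convention comes ahead of any energy: unless something else is named, an energy here is an electronic energy at B3LYP-D3(BJ)/def2-SVP in the gas phase, and a barrier is counted from the minimum at the reactant end of the path.

For your question, with the saddle point and the minima on both sides kept as optimised at B3LYP-D3(BJ)/def2-SVP, the barrier in electronic energy above the minimum at the reactant end of the path in the gas phase comes to 51.1 kcal/mol at B3LYP-D3(BJ)/def2-SVP, 54.7 kcal/mol at M06-2X/def2-TZVP and 55.6 kcal/mol at ωB97M-V/def2-TZVP.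

Now the shifts, one level after the other. To begin, set against B3LYP-D3(BJ)/def2-SVP, M06-2X/def2-TZVP//B3LYP-D3(BJ)/def2-SVP raises the barrier, counted from the minimum at the reactant end of the path, by 3.6 kcal/mol, both in electronic energy in the gas phase. Next, set against B3LYP-D3(BJ)/def2-SVP, ωB97M-V/def2-TZVP//B3LYP-D3(BJ)/def2-SVP raises the barrier, counted from the minimum at the reactant end of the path, by 4.6 kcal/mol, both in electronic energy in the gas phase.

What of the two ends of the path? At the geometry's own level the calculation finds a -1.3 kcal/mol reaction energy in electronic energy between the minima at the two ends of the path at B3LYP-D3(BJ)/def2-SVP in the gas phase. The single points then yield a -0.1 kcal/mol reaction energy in electronic energy between the minima at the two ends of the path at M06-2X/def2-TZVP//B3LYP-D3(BJ)/def2-SVP in the gas phase and a 0.1 kcal/mol reaction energy in electronic energy between the minima at the two ends of the path at ωB97M-V/def2-TZVP//B3LYP-D3(BJ)/def2-SVP in the gas phase.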